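The forecaster could see the two drawn structures, the list of bonds that change, and the method that was to be used. It could see no energy, no distance and no geometry of the saddle point. The starting material is `[H]/[N:3]=[C:2](\N)C(=C)[CH:1]([OH:4])[CH3:6]`, a secondary alcohol whose carbinol carbon C1 carries a methyl group, C6, and sits next to a methylene-bearing carbon that also holds the amidine carbon C2. The product is `C=C([C:2](N)([NH2:3])[OH:4])[CH:1]=[CH2:6]`. Reading one against the other, the hydroxyl oxygen O4 leaves C1 and ends up on C2, and the methyl hydrogen H6 leaves C6 and ends up on the imine nitrogen N3. In labels: C1-O4 breaks, C6-H6 breaks, C2-O4 forms and N3-H6 forms. C1-C6 rises to a double bond, and C2-N3 drops to a single bond. The reacting atoms form a ring of six atoms at the transition state.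

The forecaster reasoned that the groups around this ring would help only a little. It thought that the imine nitrogen would take up a proton readily, but it judged that a methyl hydrogen would not be given up easily. The forecaster argued that the carbon carrying two nitrogens and an oxygen should be less stable than the amidine and alcohol it comes from, and that the new diene would make up only part of the loss. From a product expected to lie above the starting material, the forecaster inferred that the transition state would be late. It pictured the bond from C6 to H6 as already stretched there, and it pictured the bond from N3 to H6 as close to made. The forecaster concluded that a barrier for breaking a carbon-oxygen bond and a plain carbon-hydrogen bond in the same step should be large.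

Now to what the calculation says, starting with the hydrogen on the move. The methyl hydrogen sets out from C6-H6 measuring 1.10 Å at the reactant end of the path. The optimised saddle point has C6-H6 measuring 1.89 Å at the transition state. On that distance, the forecast of 1.40 Å for C6-H6 is 0.49 Å shorter than the calculated value. On the receiving side of H6, the same structure shows N3-H6 measuring 1.07 Å, to be set beside N3-H6 measuring 1.02 Å at the product end of the path. The blind forecast of 1.30 Å for N3-H6 at the transition state is 0.23 Å longer than the calculated value.

The oxygen is the other traveller. It begins with C1-O4 measuring 1.41 Å at the reactant end of the path, and the saddle point has C1-O4 measuring 1.83 Å at the transition state and C2-O4 measuring 2.33 Å. The bond it is heading for ends as C2-O4 measuring 1.45 Å at the product end of the path.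

Distances alone do not say how much bonding is left, and for that a word on terms is needed: by bond order is meant the Wiberg bond order in the IAO basis, by charge the IAO charge, at B3LYP-D3(BJ)/def2-SVP. For the hydrogen, C6-H6 has covered 85% of the way to its product bond order at the transition state, and N3-H6 has covered 79% of the way to its product bond order. For the oxygen, C1-O4 has covered 49% of the way to its product bond order, and C2-O4 has covered 13% of the way to its product bond order. Within the oxygen's own pair, along the path C2-O4 lags behind C1-O4. Between the two travellers, C6-H6 is further along than C1-O4 at the transition state, and along the path C2-O4 lags behind N3-H6. The charges tell where the electrons sit meanwhile. The methyl carbon goes from -0.40 e on C6 at the reactant end of the path to -0.59 e on C6 at the transition state. The oxygen goes from -0.56 e on O4 at the reactant end of the path to -0.72 e on O4 at the transition state. Over the whole ring, the four forming and breaking bonds have made 57% of their change in bond order on average. As to where the saddle point sits between the two ends, the blind forecast that the transition state would be late does not hold: the transition state is central.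

That leaves the energies, and a convention for them: unless something else is named, an energy here is an electronic energy at ωB97M-V/def2-TZVP on geometries from B3LYP-D3(BJ)/def2-SVP in the gas phase, and a barrier is counted from the minimum at the reactant end of the path. The product comes out with a reaction energy in electronic energy between the minima at the two ends of the path at ωB97M-V/def2-TZVP//B3LYP-D3(BJ)/def2-SVP in the gas phase that comes to 14.9 kcal/mol. For the climb itself there are three methods to look at. One of them yields a barrier in electronic energy above the minimum at the reactant end of the path at B3LYP-D3(BJ)/def2-SVP in the gas phase that comes to 72.1 kcal/mol. A second yields a barrier in electronic energy above the minimum at the reactant end of the path at M06-2X/def2-TZVP//B3LYP-D3(BJ)/def2-SVP in the gas phase that comes to 76.2 kcal/mol. The third yields a barrier in electronic energy above the minimum at the reactant end of the path at ωB97M-V/def2-TZVP//B3LYP-D3(BJ)/def2-SVP in the gas phase that comes to 72.6 kcal/mol. Against this value, the blind forecast of 48.0 kcal/mol for the barrier in electronic energy above the minimum at the reactant end of the path at ωB97M-V/def2-TZVP//B3LYP-D3(BJ)/def2-SVP in the gas phase lies 24.6 kcal/mol under the calculated value.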